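`C/[CH:6]=[C:8](/O)[N:3](N)[CH:4]=O`

C4-C6 and N3-C4 are the bonds to make and break in `C/[CH:6]=[C:8](/O)[N:3](N)[CH:4]=O>>C[C@@H:6]([CH:4]=O)/[C:8](O)=[N:3]/N`. A class here gathers steps in which the same bonds change; in this step a carbon-carbon bond forms, a carbon-nitrogen bond breaks, a carbon-nitrogen single bond becomes a double bond and a carbon-carbon double bond becomes a single bond; its fellow members are steps that start from one molecule, from two public data sets, recomputed here. Membership goes by the changing bonds and by which of them share an atom, not by what else the molecule bears; the largest member has 10 non-hydrogen atoms.

Reading the reactant for later: it is one open-chain molecule, and its carbon-carbon double bond joins C6 to C8. C6 carries a methyl group and one hydrogen. C8 carries a hydroxyl group and N3. N3 has three neighbours: C8, an amino nitrogen at the end of the chain, and C4. C4 is the carbon of a formyl group, with its one hydrogen and its double bond to oxygen, and N3 is its only link to the rest of the molecule. C4 and C6 start unbonded, at the two ends of the chain C4, N3, C8, C6.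

Now the changes. C4-C6 forms and N3-C4 breaks, in the same step, and the formyl group passes from N3 to C6. N3-C8 rises to a double bond. C8-C6 drops to a single bond. At the saddle point the reacting atoms N3, C4, C6 and C8 form a ring of four atoms.

What is new in the product: C6 is a stereocentre, bearing the methyl group, one hydrogen, the formyl group and C8. N3 now bears just C8 and the amino nitrogen, and C8 keeps its hydroxyl group beside its new double bond to N3.

Measured from the minimum at the reactant end of the path, the two barriers share one level, B3LYP-D3(BJ)/def2-SVP in the gas phase, which also gave geometries and harmonic frequencies; in this class one molecule passes through the saddle point. The energy that vibrations keep at absolute zero, the zero-point energy, differs between starting point and saddle point: that difference is added to the electronic barrier. -1.5 kcal/mol: that is the correction of this step, whose barrier is 43.1 kcal/mol in electronic energy and 41.6 kcal/mol with zero-point energy. Among 194 steps of this class the correction runs from -3.1 kcal/mol to -1.6 kcal/mol in four cases of five, with -2.3 kcal/mol as its median; the step told here lies over that range. A margin of 0.8 kcal/mol around the electronic barrier less 2.3 kcal/mol took in at least four in five of these steps: keep it for a further step. Applied here the rule yields 40.8 kcal/mol, the calculation 41.6 kcal/mol; that leaves 0.8 kcal/mol, which is inside the margin; the margin is the greater distance from the median to an end of the range, so a step past the end nearer the median may still fall inside it.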